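`C[C:8]#[N+:6][S-:1].O=C/[CH:9]=[CH:2]/c1ccco1>>C[C:8]1=[N:6][S:1][C@@H:2](c2ccco2)[C@@H:9]1C=O`

`[CH:8]#[N+:6][S-:1].O=C/[CH:9]=[CH:2]/c1ccco1>>O=C[C@H:9]1[CH:8]=[N:6][S:1][C@@H:2]1c1ccco1`

The two reactions shown share their class: either one, taken from left to right as drawn, is a 1,3-dipolar cycloaddition of a nitrile sulfide to an alkene.

The methyl member and the hydrogen member have the same alkene on their left-hand side: C9 and C2 are joined by a double bond, C9 bears an aldehyde group, and C2 bears a furan ring through the ring carbon next to the ring oxygen. Beside it stands the nitrile sulfide, a chain of C8, N6 and S1 with a triple bond between C8 and N6, a formal positive charge on N6 and a formal negative charge on S1. The right-hand side of each reaction is one neutral molecule with a five-membered ring. That ring consists of S1, C2, C9, C8 and N6. Two bonds form, C8-C9 and S1-C2, and no drawn bond is lost outright. C9-C2 drops to a single bond. C8-N6, triple on the left-hand side, is drawn double on the right-hand side, and the formal charges on N6 and S1 are gone. The one group that is changed stands on C8: a methyl group in the methyl member, a hydrogen atom in the hydrogen member. On each side it sits directly on C8, an atom whose bonds change. On the right-hand side C8 is the ring atom bound to N6 and C9.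

A difference of 1.0 kcal/mol or less is too close to call; above that, the lower reaction energy is the more negative or less positive one; the same structures, optimised at B3LYP-D3(BJ)/def2-SVP, are used for both kinds of energy, and the harmonic frequencies come from that level; the level B3LYP-D3(BJ)/def2-SVP and the gas phase are common to the four reaction energies; a reaction energy is, for both members, the difference between the separate, relaxed molecules of the two sides, left-hand side subtracted from right-hand side; free energy is meant at 298.15 K, with each molecule as an ideal gas at 1 atm; a product that is one molecule has less free motion than the two reactants had, and only the free energy counts that loss of entropy.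

Taken in electronic energy, the reaction energy is -31.9 kcal/mol in the methyl member's case and -35.5 kcal/mol in the hydrogen member's: the hydrogen member is lower in reaction energy by 3.6 kcal/mol.

The reaction energies in free energy are -16.8 kcal/mol (the methyl member) and -20.2 kcal/mol (the hydrogen member); the two differ by 3.4 kcal/mol, with the hydrogen member the lower.

The hydrogen member's reaction energy less the methyl member's equals the energy of an exchange on paper, in which the hydrogen member's reaction runs forwards and the methyl member's backwards.

The shifts from electronic energy to free energy are +15.1 kcal/mol (the methyl member) and +15.3 kcal/mol (the hydrogen member); the difference between the two changes by 0.2 kcal/mol, from -3.6 kcal/mol to -3.4 kcal/mol.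

The count for this class covers 1,131 pairs built from 621 reactions: the median sizes are 17.4 kcal/mol for the shift of a reaction energy and 0.7 kcal/mol for the change of a difference; in eight pairs out of ten the change stays at 1.4 kcal/mol or less; a lower member can be named in electronic energy in 879 pairs: in free energy the same member is lower in 802, the other in none, and the call is too close in 77; this pair is part of that count.

In the case of one more pair from this class, no correction is applied: the difference in electronic energy is taken over in free energy, and eight times out of ten that misses by 1.4 kcal/mol or less; in 802 of the 879 ranked pairs the lower member stays the same; one reaction energy alone shifts by 17.4 kcal/mol in the median, at least double the 0.7 kcal/mol of a difference; whether the harmonic treatment is right in itself, these counts do not say.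

For this pair the rule is off by 0.2 kcal/mol, a miss within the 1.4 kcal/mol that covers eight pairs in ten; in electronic energy as in free energy, the lower reaction energy belongs to the hydrogen member.

How often such an estimate holds was counted on some computed cases of the class; for further cases it may hold less often.

B3LYP-D3(BJ)/def2-SVP puts the electronic reaction energies too high: on the same geometries ωB97M-V/def2-TZVP gives -41.4 kcal/mol for the methyl member and -44.7 kcal/mol for the hydrogen member.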